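Ester on the nitrile carbon, ethyl on the nitrone nitrogen: those are the groups around the reacting atoms in `CC[N+:7](=[CH2:3])[O-:5].COC(=O)[C:2]#[N:8]>>CC[N:7]1[CH2:3][N:8]=[C:2](C(=O)OC)[O:5]1`.

Going through the drawing for later. On the nitrone side, N7 carries the ethyl group and the positive charge, C3 is a methylene end double-bonded to N7, and O5 holds the negative charge. On the nitrile side, C2 carries the ester group and is triple-bonded to N8. Two bonds must form, C3-N8 and O5-C2. C3-N7 drops to a single bond, and N8-C2 is drawn as a double bond in the product. The product has a five-membered ring made of N7, C3, N8, C2 and O5.

The step drawn here, read from left to right, is a 1,3-dipolar cycloaddition of a nitrone to a nitrile.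

At the saddle point the reacting atoms form a ring of five atoms. That saddle point and the minima on both sides were optimised at B3LYP-D3(BJ)/def2-SVP, and every other level here is a single point on those geometries. What I want to keep for later: how high is the barrier at each level, what does each level say about the reaction energy, and how large is each shift against the geometry's own level?

Unless something else is named, an energy here is an electronic energy at B3LYP-D3(BJ)/def2-SVP in the gas phase, and a barrier is counted from the separated molecules.

On the level of the optimisation itself, the calculation finds a 5.0 kcal/mol barrier in electronic energy above the separated molecules at B3LYP-D3(BJ)/def2-SVP in the gas phase. The next level by name is the plain functional in the same basis set. There the step has an 11.1 kcal/mol barrier in electronic energy above the separated molecules at B3LYP/def2-SVP//B3LYP-D3(BJ)/def2-SVP in the gas phase. Then comes a different functional in a different basis set, and the step has a 10.9 kcal/mol barrier in electronic energy above the separated molecules at ωB97X-D/def2-TZVP//B3LYP-D3(BJ)/def2-SVP in the gas phase.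

Now the product end of the step, in the same order of levels. The level of the optimisation comes with a reaction energy in electronic energy between the separate, relaxed molecules of the two sides at B3LYP-D3(BJ)/def2-SVP in the gas phase that comes to -28.9 kcal/mol. The plain functional brings a reaction energy in electronic energy between the separate, relaxed molecules of the two sides at B3LYP/def2-SVP//B3LYP-D3(BJ)/def2-SVP in the gas phase that comes to -24.3 kcal/mol. The third level brings a reaction energy in electronic energy between the separate, relaxed molecules of the two sides at ωB97X-D/def2-TZVP//B3LYP-D3(BJ)/def2-SVP in the gas phase that comes to -28.1 kcal/mol.

That leaves the shifts of the barrier, again in that order. For the dispersion term on its own, at B3LYP-D3(BJ)/def2-SVP, in electronic energy, the D3(BJ) dispersion term lowers the barrier, counted from the separated molecules, by 6.1 kcal/mol. For the third level, going from B3LYP-D3(BJ)/def2-SVP to ωB97X-D/def2-TZVP//B3LYP-D3(BJ)/def2-SVP, in electronic energy in the gas phase, raises the barrier, counted from the separated molecules, by 5.9 kcal/mol.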